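Student: How high is the barrier for turning `C=C1CC(C)=C(N)O1` into `C=C1CC1(C)C(N)=O`, and what does the transition state look like?

Tutor: Let us begin where a forecaster began who had only the drawings and no number. The forecaster thought at once of a carbon shifting from one end of the enol unit to the other. It reasoned that such a shift through a small array of reacting atoms should be an unfavourable way for bonds to reorganise. It therefore expected the oxygen to be stretched away from its carbon at the top of the path.

Before going on, read the drawings yourself. In the labelled form the step is `C=[C:7]1C[C:9](C)=[C:6](N)[O:5]1>>C=[C:7]1C[C:9]1(C)[C:6](N)=[O:5]`. The reactant holds a ring of five atoms, in which O5 links C7 and C6. C7 carries the exocyclic methylene group, C9 carries the methyl group, and C6 carries the amino group. C7-O5 breaks and C7-C9 forms, so a ring of three carbons closes in the product. C6-O5 rises to a double bond, and C6-C9 drops to a single bond. The reacting atoms C7, O5, C6 and C9 form a ring of four atoms at the saddle point.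

The forecaster reasoned about the substituents next. The forecaster argued that the amino group would push electron density toward C9, so that C9 could start bonding to C7 while the oxygen was still partly attached. It thought that the methylene group would give no help, since a deficient centre on a doubly bonded carbon should be poorly stabilised. The departure of oxygen was therefore expected to be costly, and the barrier should be a demanding one. The forecaster also judged that the product, with its small ring, would lie above the reactant in energy. From that it inferred that the transition state would sit toward the product side. Both partial bonds were expected to be stretched to about the same length.

What does the calculation say? Start with geometry. The optimised saddle point has C7-C9 measuring 2.04 Å at the transition state. On this distance, the forecast of 2.05 Å for C7-C9 is 0.01 Å longer than the calculated value and counts as a hit. Across the four-membered array, the same structure shows C7-O5 measuring 2.08 Å. The forecast of 2.05 Å for C7-O5 is 0.03 Å shorter than the calculated value and counts as a hit.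

Next comes the question of how far each bond has changed. A word on definitions is needed here: the charges are IAO charges and the bond orders are of Wiberg's kind, in the IAO basis, at B3LYP-D3(BJ)/def2-SVP. By that measure, C7-C9 has covered 42% of the way to its product bond order at the transition state, and C7-O5 has covered 71% of the way to its product bond order. Averaged, the two forming and breaking bonds have made 56% of their change in bond order on average. As to where that places the saddle point along the path, the blind forecast that the transition state would be late does not hold: this is a central transition state.

That leaves your question about the height. The convention for energies is this: what follows is electronic energy at ωB97M-V/def2-TZVP on geometries from B3LYP-D3(BJ)/def2-SVP in the gas phase wherever nothing else is named, with each barrier counted from the minimum at the reactant end of the path. The two ends of the path are separated by a reaction energy of 5.3 kcal/mol in electronic energy between the minima at the two ends of the path at ωB97M-V/def2-TZVP//B3LYP-D3(BJ)/def2-SVP in the gas phase. The climb itself comes out as a 62.1 kcal/mol barrier in electronic energy above the minimum at the reactant end of the path at ωB97M-V/def2-TZVP//B3LYP-D3(BJ)/def2-SVP in the gas phase. Concerning that height, the blind forecast of 52.0 kcal/mol for the barrier in electronic energy above the minimum at the reactant end of the path at ωB97M-V/def2-TZVP//B3LYP-D3(BJ)/def2-SVP in the gas phase lies 10.1 kcal/mol under the calculated value.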